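Question: which bonds change in the step `CCC(=O)[N-:7][N+:4](C)=[CH2:5].N#CC[C:1]#[CH:6]>>CCC(=O)[N:7]1[N:4](C)[CH2:5][CH:6]=[C:1]1CC#N`, and what margin belongs on the barrier of a further step of its class?

As drawn, from left to right, this step is a 1,3-dipolar cycloaddition of an azomethine imine to an alkyne.

N7 carries a formal negative charge and the propanoyl group, whose carbonyl carbon is bonded directly to it. Its neighbour N4 carries a formal positive charge and a methyl group, and it is double-bonded to C5, a methylene end with two hydrogens. In the alkyne, C1 and C6 are the two carbons of the triple bond: C6 is the terminal carbon with one hydrogen, and C1 carries the cyanomethyl group, a methylene carbon bearing the cyano group. C5-C6 forms between the methylene end and the terminal carbon. N7-C1 forms between the negatively charged nitrogen and the carbon bearing the cyanomethyl group. C5-N4 drops to a single bond, and C6-C1 drops to a double bond. The product is neutral, with no formal charge on either nitrogen, and its five-membered ring runs N7, N4, C5, C6, C1.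

Every barrier here is an electronic energy at B3LYP-D3(BJ)/def2-SVP; the structures are the gas-phase ones throughout, and a solvent model is laid on them in single-point calculations; barriers are heights above the separated molecules. This step's barrier is 8.0 kcal/mol in a conductor-like polarizable continuum model of acetonitrile and 7.5 kcal/mol in the SMD (solvation model based on density) continuum model of acetonitrile; the shift with the change of model is -0.5 kcal/mol. In the class as counted, 207 steps, the median shift of the barrier is -0.7 kcal/mol; eight of ten lie between -1.3 kcal/mol and -0.3 kcal/mol; this step is one of the counted; it lies within that span. If a further step of this class is in question, to get the barrier in the SMD model of acetonitrile, take 0.7 kcal/mol off the one in the conductor-like model of acetonitrile; the margin on that is 0.6 kcal/mol, the span's greatest distance from the median; no error of a continuum model is in that margin, only the spread of the shift; with 0.6 kcal/mol of margin on 0.7 kcal/mol, eight cases of ten share the sign of the shift, while its size runs from -1.3 kcal/mol to -0.3 kcal/mol. Carried out on this step, the rule gives 8.0 kcal/mol less 0.7 kcal/mol, that is 7.3 kcal/mol, beside 7.5 kcal/mol computed in the SMD model of acetonitrile; the two lie 0.2 kcal/mol apart, inside the margin; with nothing taken off the gap would be 0.5 kcal/mol.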